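The bonds to be made and broken are read from the reaction as drawn, `O=[C:6]=[CH:3]F.C[C:8]1=[CH:7]C1>>C[C@:8]12C[C@H:7]1[C:6](=O)[C@@H:3]2F`, and they all lie among four labelled carbon atoms. The step drawn here, read from left to right, is a [2+2] cycloaddition of a ketene with an alkene to a cyclobutanone. Two bonds form, C3-C8 and C6-C7. No bond breaks as drawn: C3-C6 drops to a single bond, and C7-C8 drops to a single bond.

The ketene, `O=[C:6]=[CH:3]F`, is a short cumulated chain of oxygen, C6 and C3. C6 carries the oxygen and no hydrogen, and C3 carries one hydrogen and one fluorine. The carbon-oxygen double bond at C6 is drawn on both sides of the arrow, so the part of the ketene that reacts is its carbon-carbon double bond, C3-C6. The alkene, `C[C:8]1=[CH:7]C1`, is a three-membered ring made of C7, C8 and an unlabelled methylene carbon, with the double bond C7-C8 inside the ring. C8 carries a methyl group and C7 carries one hydrogen. The methylene carbon takes part in none of the bond changes.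

The pairing as drawn joins the fluorine-bearing carbon of the ketene, C3, to the methyl-bearing carbon of the alkene, C8, and the carbonyl carbon, C6, to the hydrogen-bearing C7. The product, `C[C@:8]12C[C@H:7]1[C:6](=O)[C@@H:3]2F`, has a new four-membered ring of C3, C6, C7 and C8, which shares C7-C8 with the three-membered ring. C6 is now a ketone carbon bonded to C3 and C7, and its structure marks a defined configuration at C3, C7 and C8.

Electronic energies in the gas phase, barriers from the complex of the two partners; both levels on geometries from B3LYP-D3(BJ)/def2-SVP. Counted from the separated molecules this step's barrier at B3LYP-D3(BJ)/def2-SVP is 1.9 kcal/mol: the two first bind to a complex 5.3 kcal/mol below them, and it is from that complex that the climb to the saddle point starts; so the barriers here count from it. Keep basis-set superposition in mind: with a double-zeta basis, partners that sit close use each other's basis functions, so the complex and the saddle point both come out a few kcal/mol too low relative to the separated molecules. +0.7 kcal/mol: by so much this step's barrier moves from B3LYP-D3(BJ)/def2-SVP, 7.2 kcal/mol, to B3LYP-D3(BJ)/def2-TZVP, 7.9 kcal/mol. Eight of ten of the 94 steps of its class computed alike show a move between +0.7 kcal/mol and +2.1 kcal/mol, with a median of +1.4 kcal/mol: this step lies at the lower edge of that span. What to allow for on a next step of this class computed alike: 0.7 kcal/mol around the barrier at B3LYP-D3(BJ)/def2-SVP with the class's median added, as in eight of ten or more of these steps. For this step the sum is 8.6 kcal/mol and the barrier at B3LYP-D3(BJ)/def2-TZVP 7.9 kcal/mol: 0.7 kcal/mol apart, within the allowance; without the median added the miss is 0.7 kcal/mol; this step is one of the 94 steps counted.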